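What sits on or next to the reacting atoms? The drawing has to answer that: `Fc1ccc([C:4](=[CH:1]/[CH:10]=[CH2:7])/[CH:11]=[CH:5]\[CH3:2])cc1>>Fc1ccc([C:4](/[CH:1]=[CH:10]\[CH3:7])=[CH:11]/[CH:5]=[CH2:2])cc1`. On the left side, C2 is a methyl carbon bonded to C5, and C7 is a methylene end bonded to C10. Between them runs a chain through C11, C4 and C1, and C4 bears a para-fluorophenyl ring.

Which bonds have to change to reach the right side? The hydrogen H2 leaves C2 for C7, so the H2-C2 bond breaks and the H2-C7 bond forms. The drawn double bonds shift as well: C2-C5, C11-C4 and C1-C10 each rise to a double bond, and C5-C11, C4-C1 and C10-C7 each drop to a single bond. As drawn, from left to right, this step is a [1,7]-sigmatropic hydrogen shift.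

What can the structures alone suggest about the energy? The forecaster reasoned that reactant and product were the same constitutional isomer. It thought that the two sides would differ only in fine conformational and stereochemical detail, though it was mistaken about the stereochemistry, as both sides are the same stereoisomer. The forecaster concluded that the step should be thermoneutral. The forecaster thought that a helical transition state would carry the cost of the barrier. It argued that the partial breaking of a carbon-hydrogen bond would add to that cost.

How high is the climb, then? Barriers are counted from the reactant at its lowest located minimum; unless something else is named they are given in electronic energy, in the gas phase, at ωB97M-V/def2-TZVP//B3LYP-D3(BJ)/def2-SVP. The calculation arrives at a barrier of 27.1 kcal/mol in electronic energy above the reactant at its lowest located minimum at ωB97M-V/def2-TZVP//B3LYP-D3(BJ)/def2-SVP in the gas phase. The blind forecast of 24.0 kcal/mol for the barrier in electronic energy above the reactant at its lowest located minimum at ωB97M-V/def2-TZVP//B3LYP-D3(BJ)/def2-SVP in the gas phase lies 3.1 kcal/mol under the calculated value.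

From where else can the count begin? The minimum at the reactant end of the path is a starting point of its own, and from there the computed path shows a barrier of 23.5 kcal/mol in electronic energy above the minimum at the reactant end of the path at ωB97M-V/def2-TZVP//B3LYP-D3(BJ)/def2-SVP in the gas phase.

What does the height owe to the choice of method? With the saddle point and the minima on both sides kept as optimised at B3LYP-D3(BJ)/def2-SVP, the barrier in electronic energy above the reactant at its lowest located minimum in the gas phase comes to 20.7 kcal/mol at B3LYP-D3(BJ)/def2-SVP, 25.5 kcal/mol at M06-2X/def2-TZVP, 24.8 kcal/mol at ωB97X-D/6-311+G(d,p), 25.1 kcal/mol at ωB97X-D/def2-TZVP and 27.1 kcal/mol at ωB97M-V/def2-TZVP. Taken one at a time, going from B3LYP-D3(BJ)/def2-SVP to M06-2X/def2-TZVP//B3LYP-D3(BJ)/def2-SVP, in electronic energy in the gas phase, raises the barrier, counted from the reactant at its lowest located minimum, by 4.8 kcal/mol. Likewise, going from B3LYP-D3(BJ)/def2-SVP to ωB97X-D/def2-TZVP//B3LYP-D3(BJ)/def2-SVP, in electronic energy in the gas phase, raises the barrier, counted from the reactant at its lowest located minimum, by 4.4 kcal/mol. With the other basis set, going from B3LYP-D3(BJ)/def2-SVP to ωB97X-D/6-311+G(d,p)//B3LYP-D3(BJ)/def2-SVP, in electronic energy in the gas phase, raises the barrier, counted from the reactant at its lowest located minimum, by 4.1 kcal/mol.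

What of a continuum solvent around the molecule? Going from the gas phase to a conductor-like polarizable continuum model of toluene at B3LYP-D3(BJ)/def2-SVP, in electronic energy, moves the barrier, counted from the reactant at its lowest located minimum, by 0.2 kcal/mol, which counts as about the same, and going from the gas phase to the SMD (solvation model based on density) continuum model of toluene at B3LYP-D3(BJ)/def2-SVP, in electronic energy, moves the barrier, counted from the reactant at its lowest located minimum, by 0.2 kcal/mol, which counts as about the same. Next, going from the gas phase to a conductor-like polarizable continuum model of acetonitrile at B3LYP-D3(BJ)/def2-SVP, in electronic energy, moves the barrier, counted from the reactant at its lowest located minimum, by 0.3 kcal/mol, which counts as about the same, and going from the gas phase to the SMD (solvation model based on density) continuum model of acetonitrile at B3LYP-D3(BJ)/def2-SVP, in electronic energy, moves the barrier, counted from the reactant at its lowest located minimum, by 0.0 kcal/mol, which counts as about the same.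

Where does the step lead? The path ends at a reaction energy of 0.0 kcal/mol in electronic energy between the minima at the two ends of the path at ωB97M-V/def2-TZVP//B3LYP-D3(BJ)/def2-SVP in the gas phase. The same path also shows a reaction energy of 0.0 kcal/mol in electronic energy between the minima at the two ends of the path at B3LYP-D3(BJ)/def2-SVP in the gas phase. The step carries a reaction energy of 0.0 kcal/mol in electronic energy between the separate, relaxed molecules of the two sides at ωB97M-V/def2-TZVP//B3LYP-D3(BJ)/def2-SVP in the gas phase. The blind forecast of 0.0 kcal/mol for the reaction energy in electronic energy between the separate, relaxed molecules of the two sides at ωB97M-V/def2-TZVP//B3LYP-D3(BJ)/def2-SVP in the gas phase is exactly the calculated value and counts as a hit.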